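`Fc1cccc(/[N:5]=[CH:4]/[C:3]2=[C:7]([CH3:1])CCC2)c1`

A: N5 carries a fluorophenyl ring and a double bond to C4. C4 is joined to C3, and C3 has a double bond to C7. C7 carries the methyl carbon C1, which holds H1. The carbon ring has five members. The reaction as drawn is `Fc1cccc(/[N:5]=[CH:4]/[C:3]2=[C:7]([CH3:1])CCC2)c1>>Fc1cccc([NH:5]/[CH:4]=[C:3]2/CCC[C:7]2=[CH2:1])c1`.

B: Which bonds change?

A: H1-C1 breaks and H1-N5 forms. C1-C7 rises to a double bond, and so does C3-C4. C7-C3 drops to a single bond, and so does C4-N5.

B: How would you name it?

A: The step drawn here, read from left to right, is a [1,5] sigmatropic shift of hydrogen from a methyl group, cis to the imine carbon and facing the lone pair of nitrogen, to the nitrogen of a 1-azadiene, giving a dienamine.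

B: What would one expect from the structures alone?

A: The forecaster expected a slow step, since it mistook the methyl carbon-hydrogen bond for a strong and unactivated one, though that bond is in fact allylic. The forecaster reasoned that nitrogen should take the hydrogen better than carbon and lower the barrier somewhat.

B: And the product?

A: The forecaster reasoned that the product would trade a tetrasubstituted ring double bond for a less stable methylene outside the ring. It expected the conjugated dienamine to pay back part of that. It judged that enamines should sit a little above their imine tautomers, so the step should end uphill.

B: Then to the calculation. On what footing?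

A: Unless the sentence names something else, read every energy as electronic energy at ωB97M-V/def2-TZVP on geometries from B3LYP-D3(BJ)/def2-SVP in the gas phase and every barrier as measured from the reactant at its lowest located minimum. The calculation gives a barrier of 32.8 kcal/mol at ωB97M-V/def2-TZVP//B3LYP-D3(BJ)/def2-SVP in the gas phase, in electronic energy, above the reactant at its lowest located minimum. The blind forecast of 36.0 kcal/mol for the barrier in electronic energy above the reactant at its lowest located minimum at ωB97M-V/def2-TZVP//B3LYP-D3(BJ)/def2-SVP in the gas phase came out 3.2 kcal/mol too high.

B: What happens once the vibrations count?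

A: Zero-point energy brings a barrier of 30.0 kcal/mol at ωB97M-V/def2-TZVP//B3LYP-D3(BJ)/def2-SVP in the gas phase, in electronic energy with zero-point energy, above the reactant at its lowest located minimum. Enthalpy stands at a barrier of 29.3 kcal/mol at ωB97M-V/def2-TZVP//B3LYP-D3(BJ)/def2-SVP in the gas phase, in enthalpy, above the reactant at its lowest located minimum. Free energy comes next, with a barrier of 31.1 kcal/mol at ωB97M-V/def2-TZVP//B3LYP-D3(BJ)/def2-SVP in the gas phase, in free energy (harmonic, 1 atm), above the reactant at its lowest located minimum.

B: And the soft modes?

A: The treatment of low modes after Grimme gives each vibration an entropy between that of a harmonic oscillator and that of a free rotor, closer to the rotor the softer the vibration, and it leaves zero-point energy and enthalpy harmonic. That treatment yields a barrier of 30.9 kcal/mol at ωB97M-V/def2-TZVP//B3LYP-D3(BJ)/def2-SVP in the gas phase, in free energy (low modes after Grimme, 1 atm), above the reactant at its lowest located minimum.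

B: The standard state?

A: The other standard state gives a barrier of 31.1 kcal/mol at ωB97M-V/def2-TZVP//B3LYP-D3(BJ)/def2-SVP in the gas phase, in free energy (harmonic, 1 M), above the reactant at its lowest located minimum. With the low-mode treatment there, the step has a barrier of 30.9 kcal/mol at ωB97M-V/def2-TZVP//B3LYP-D3(BJ)/def2-SVP in the gas phase, in free energy (low modes after Grimme, 1 M), above the reactant at its lowest located minimum.

B: Same geometries, other levels?

A: On the geometries optimised at B3LYP-D3(BJ)/def2-SVP, the saddle point's and those of the minima on both sides, the barrier in electronic energy above the reactant at its lowest located minimum in the gas phase comes to 28.3 kcal/mol at B3LYP-D3(BJ)/def2-SVP, 32.0 kcal/mol at M06-2X/6-311+G(d,p), 33.7 kcal/mol at M06-2X/6-31G(d), 28.5 kcal/mol at PBE0-D3(BJ)/def2-TZVP and 32.8 kcal/mol at ωB97M-V/def2-TZVP.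

B: Set each against the level of the geometries.

A: Set against B3LYP-D3(BJ)/def2-SVP, M06-2X/6-311+G(d,p)//B3LYP-D3(BJ)/def2-SVP raises the barrier, counted from the reactant at its lowest located minimum, by 3.7 kcal/mol; both barriers are in electronic energy in the gas phase. Next, set against B3LYP-D3(BJ)/def2-SVP, M06-2X/6-31G(d)//B3LYP-D3(BJ)/def2-SVP raises the barrier, counted from the reactant at its lowest located minimum, by 5.4 kcal/mol; both barriers are in electronic energy in the gas phase. Last, set against B3LYP-D3(BJ)/def2-SVP, PBE0-D3(BJ)/def2-TZVP//B3LYP-D3(BJ)/def2-SVP moves the barrier, counted from the reactant at its lowest located minimum, by 0.2 kcal/mol: the two values count as about the same; both barriers are in electronic energy in the gas phase.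

B: And the solvent models?

A: Going from the gas phase to a conductor-like polarizable continuum model of acetonitrile at B3LYP-D3(BJ)/def2-SVP, in electronic energy, raises the barrier, counted from the reactant at its lowest located minimum, by 1.3 kcal/mol. With the second model of that solvent, going from the gas phase to the SMD (solvation model based on density) continuum model of acetonitrile at B3LYP-D3(BJ)/def2-SVP, in electronic energy, raises the barrier, counted from the reactant at its lowest located minimum, by 1.2 kcal/mol. For the other solvent, going from the gas phase to a conductor-like polarizable continuum model of toluene at B3LYP-D3(BJ)/def2-SVP, in electronic energy, moves the barrier, counted from the reactant at its lowest located minimum, by 0.7 kcal/mol: the two values count as about the same. Its second model adds this: going from the gas phase to the SMD (solvation model based on density) continuum model of toluene at B3LYP-D3(BJ)/def2-SVP, in electronic energy, moves the barrier, counted from the reactant at its lowest located minimum, by 0.4 kcal/mol: the two values count as about the same.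

B: Where does the step lead?

A: The path ends with a 3.5 kcal/mol reaction energy at ωB97M-V/def2-TZVP//B3LYP-D3(BJ)/def2-SVP in the gas phase, in electronic energy, between the minima at the two ends of the path. The geometry's own level has a 2.4 kcal/mol reaction energy at B3LYP-D3(BJ)/def2-SVP in the gas phase, in electronic energy, between the minima at the two ends of the path. The calculation also holds a 6.5 kcal/mol reaction energy at ωB97M-V/def2-TZVP//B3LYP-D3(BJ)/def2-SVP in the gas phase, in electronic energy, between the reactant and the product, each at its lowest located minimum. The blind forecast of 6.0 kcal/mol for the reaction energy in electronic energy between the reactant and the product, each at its lowest located minimum at ωB97M-V/def2-TZVP//B3LYP-D3(BJ)/def2-SVP in the gas phase came out 0.5 kcal/mol too low, which counts as a hit.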